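`C[C@@H:3]1[N:7]=[N:2][CH2:8][CH:9]=[C:5]1Cc1ccccc1>>C/[CH:3]=[C:5](\Cc1ccccc1)[CH:9]=[CH2:8].[N:7]#[N:2]`

`C[C@@H:3]1[N:7]=[N:2][CH2:8][CH:9]=[C:5]1Cl>>C/[CH:3]=[C:5](\Cl)[CH:9]=[CH2:8].[N:7]#[N:2]`

One class holds both reactions shown: taken from left to right as drawn, either one is a retro-Diels-Alder loss of dinitrogen from a 3,6-dihydropyridazine to a diene.

In the benzyl member and the chloro member alike, the left-hand side is one six-membered ring with two adjacent nitrogen atoms. Its atoms run in the order C3, N7, N2, C8, C9, C5 and back to C3; N7 and N2 share a double bond, as do C9 and C5, and C3 carries a methyl group. The right-hand side of each reaction is two separate molecules: dinitrogen, built from N7 and N2, and an open chain running C3, C5, C9, C8, with the methyl group on C3 and a methylene end at C8. Two bonds break in each reaction, C3-N7 and C8-N2, and the ring is gone. C3-C5 rises to a double bond, and so does C9-C8. N2-N7 rises to a triple bond, and C5-C9 drops to a single bond. The one group that is changed stands on C5 on both sides of each reaction: a benzyl group in the benzyl member, a chlorine atom in the chloro member. C5 is itself an atom whose bonds change, and it lies between C3 and C9. Chlorine is bound directly to C5; the benzyl group is bound through its methylene carbon, which stands between C5 and the phenyl ring.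

Which member has the lower, that is the more negative, reaction energy is said only for differences above 1.0 kcal/mol; right-hand side less left-hand side, taken between the separate, relaxed molecules of the two sides: that is either member's reaction energy; the four numbers rest on the structures optimised in the gas phase; the reaction energies compared are electronic ones, from the single level B3LYP-D3(BJ)/def2-SVP.

In the gas phase the reaction energy of the benzyl member is -30.3 kcal/mol and that of the chloro member -33.9 kcal/mol; the difference comes to 3.6 kcal/mol, and the lower value belongs to the chloro member.

The reaction energies in a conductor-like polarizable continuum model of acetonitrile are -27.4 kcal/mol (the benzyl member) and -30.9 kcal/mol (the chloro member): the chloro member is lower in reaction energy by 3.5 kcal/mol.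

Subtracting the benzyl member's reaction energy from the chloro member's gives the energy of a formal exchange: the chloro member's reaction forwards, the benzyl member's backwards.

Between the gas phase and the conductor-like model of acetonitrile the shifts in reaction energy are +2.9 kcal/mol for the benzyl member, +3.0 kcal/mol for the chloro member; the difference was -3.6 kcal/mol and becomes -3.5 kcal/mol: a change of 0.1 kcal/mol.

Within the class (315 counted pairs from 253 reactions), a pair's difference changes by a median of 0.4 kcal/mol, against 3.2 kcal/mol for a reaction energy alone, both as sizes; in eight pairs out of ten the change is 0.8 kcal/mol or less; for the 240 pairs that can be ranked in the gas phase, the ranking in the conductor-like model of acetonitrile is the same in 221, reversed in 1 and too close to call in 18; that count includes this pair.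

In the case of one more pair from this class, the difference in the conductor-like model of acetonitrile can be put equal to the one in the gas phase, a rule that is off by 0.8 kcal/mol or less eight times out of ten; in 221 of the 240 ranked pairs the lower member stays the same; single reaction energies are shifted at least twice as much, 3.2 kcal/mol against 0.4 kcal/mol in the median; whether the continuum model is right in itself, these counts do not say.

For this pair the rule is off by 0.1 kcal/mol, a miss within the 0.8 kcal/mol that covers eight pairs in ten; in the gas phase as in the conductor-like model of acetonitrile, the lower reaction energy belongs to the chloro member.

How often such an estimate holds was counted on some computed cases of the class; for further cases it may hold less often.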